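`Fc1ccc([C:7]#[N+:2][O-:6])cc1.C[C:3]#[CH:8]>>C[c:3]1[c:7](-c2ccc(F)cc2)[n:2][o:6][cH:8]1`

`Fc1ccc([C:7]#[N+:2][O-:6])cc1.FC(F)(F)[C:3]#[CH:8]>>Fc1ccc(-[c:7]2[n:2][o:6][cH:8][c:3]2C(F)(F)F)cc1`

The two reactions drawn here belong to one class: read from left to right, each is a 1,3-dipolar cycloaddition of a nitrile oxide to an alkyne.

Same in both: the nitrile oxide, para-fluorobenzonitrile oxide. Its chain runs from C7 through N2 to O6, with C7 triple-bonded to N2, a positive formal charge on N2 and a negative one on O6; the para-fluorophenyl ring is attached to C7. Also the same: an alkyne whose terminal carbon, C8, carries one hydrogen and is triple-bonded to C3. Two bonds form in each reaction, C7-C3 and O6-C8, and no bond is drawn as breaking. C7-N2 is drawn triple in the nitrile oxide and is a ring bond in the product; C3-C8 is drawn triple in the alkyne and is a ring bond in the product too.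

The methyl member and the trifluoromethyl member differ in one group, the one on C3: a methyl group in the methyl member, where the alkyne is propyne, and a trifluoromethyl group in the trifluoromethyl member. That group is bonded directly to a reacting atom: C3 is one end of the new C7-C3 bond.

Each product is a neutral five-membered ring, an isoxazole, running C7, N2, O6, C8, C3 and closing on C7. The para-fluorophenyl ring stays on C7, the varied group stays on C3, and C8 keeps its hydrogen, so the aryl ring and the varied group are on neighbouring ring atoms.

Either member's barrier starts from the separated molecules; the barriers are given in electronic energy, all of them at B3LYP-D3(BJ)/def2-SVP; which barrier is the lower is said only for gaps over 1.0 kcal/mol; no structure is optimised anew in the solvent model: the geometries are the gas-phase ones.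

In the gas phase the barrier is 13.0 kcal/mol for the methyl member and 6.7 kcal/mol for the trifluoromethyl member, a gap of 6.3 kcal/mol with the trifluoromethyl member as the lower.

The barriers in a conductor-like polarizable continuum model of toluene are 13.9 kcal/mol for the methyl member and 7.8 kcal/mol for the trifluoromethyl member; the gap is 6.1 kcal/mol, and the lower barrier is the trifluoromethyl member's.

Set against the gas phase, the conductor-like model of toluene moves the methyl member's barrier by +0.9 kcal/mol and the trifluoromethyl member's by +1.1 kcal/mol; taken as the trifluoromethyl member's barrier less the methyl member's, the gap is -6.3 kcal/mol in the gas phase and -6.1 kcal/mol in the conductor-like model of toluene, a move of 0.2 kcal/mol.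

Over 244 counted pairs, made of 171 reactions of this class, a gap moves by 0.2 kcal/mol in the median where a barrier moves by 1.1 kcal/mol (sizes alone), and by 0.5 kcal/mol or less in eight pairs of ten; of the 130 pairs whose gap is called in the gas phase, the order in the conductor-like model of toluene is the same in 116, the reverse in none and too close to call in 14; the class's count takes in this pair too.

Should a further pair of this class come up, take the gap in the gas phase as the estimate of the gap in the conductor-like model of toluene, usually to within 0.5 kcal/mol; a single barrier is another matter: its median move, 1.1 kcal/mol, is at least twice the gap's, 0.2 kcal/mol; the 0.5 kcal/mol comes from the spread of the gaps' moves and says nothing of the error of the continuum model.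

Here the gap moves by 0.2 kcal/mol, which is within the allowance of 0.5 kcal/mol; the order of the two holds, with the trifluoromethyl member the lower in the gas phase as in the conductor-like model of toluene.

How often such an estimate holds was counted on some computed cases of the class; for further cases it may hold less often.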